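What do the drawn structures say before any energy is asked for? The reactant `O=CN[C@H:8]([CH3:7])[CH2:9][CH3:3]` carries four things on C8: a hydrogen, the nitrogen of a formamide group, the methyl carbon C7 and the methylene carbon C9. C9 is joined to the terminal methyl carbon C3. H7 sits on C7 and H3 sits on C3, so the two hydrogens that matter hang on the two methyl ends of the carbon chain.

The whole change is `O=CN[C@H:8]([CH3:7])[CH2:9][CH3:3]>>[CH2:3]=[CH2:9].[O-][CH+]N[CH:8]=[CH2:7].[H][H]`. Three fragments come out of one molecule. C9-C8 breaks. C7-H7 breaks and C3-H3 breaks, and H3-H7 forms as a new bond, which gives `[H][H]`. C3-C9 rises to a double bond in `[CH2:3]=[CH2:9]`. C8-C7 rises to a double bond in `[CH2:7]=[CH:8]N[CH+][O-]`, the fragment that keeps the nitrogen, where the formyl C=O is now drawn as a charge-separated single bond, a resonance form of the same formamide group. At the saddle point the reacting atoms C3, H3, H7, C7, C8 and C9 form a ring of six atoms.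

A sceptic has to know where the structures come from. The saddle point and the minima on both sides of it were optimised at B3LYP-D3(BJ)/def2-SVP in the gas phase; every other level named below is a single point on those structures.

A height also needs a convention. In what follows, barriers are counted from the minimum at the reactant end of the path; unless something else is named they are given in electronic energy, in the gas phase, at B3LYP-D3(BJ)/def2-SVP.

What remains open? How does the barrier respond when the dispersion term is taken away, and how when this level is exchanged for the next one? How high is the barrier at each of the three?

The shifts come ahead of the heights. On the dispersion term, at B3LYP-D3(BJ)/def2-SVP, in electronic energy, the D3(BJ) dispersion term lowers the barrier, counted from the minimum at the reactant end of the path, by 1.3 kcal/mol. On the step to the other level, in electronic energy in the gas phase, the change from B3LYP-D3(BJ)/def2-SVP to ωB97M-V/def2-TZVP//B3LYP-D3(BJ)/def2-SVP raises the barrier, counted from the minimum at the reactant end of the path, by 9.0 kcal/mol.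

Now the heights themselves can be set side by side: keeping the structures of the saddle point and of the minima on both sides as B3LYP-D3(BJ)/def2-SVP gave them, the barrier in electronic energy above the minimum at the reactant end of the path in the gas phase is 92.3 kcal/mol at B3LYP-D3(BJ)/def2-SVP, 93.6 kcal/mol at B3LYP/def2-SVP and 101.3 kcal/mol at ωB97M-V/def2-TZVP.

One question is left: what separates the two ends of the path? At the level of the geometries the calculation gives a 60.3 kcal/mol reaction energy in electronic energy between the minima at the two ends of the path at B3LYP-D3(BJ)/def2-SVP in the gas phase. With the dispersion term left out it gives a 57.9 kcal/mol reaction energy in electronic energy between the minima at the two ends of the path at B3LYP/def2-SVP//B3LYP-D3(BJ)/def2-SVP in the gas phase. The third level yields a 61.1 kcal/mol reaction energy in electronic energy between the minima at the two ends of the path at ωB97M-V/def2-TZVP//B3LYP-D3(BJ)/def2-SVP in the gas phase.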